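`C/[N:9]=[CH:7]/[C:5](F)=[N+:1]=[N-:2]`

A methyl group sits on N9 of the imine and fluorine on C5, the carbon that also bears the diazo group ending in N2, while C7, which links N9 to C5, bears one hydrogen. The reaction as drawn is `C/[N:9]=[CH:7]/[C:5](F)=[N+:1]=[N-:2]>>C[n:9]1[cH:7][c:5](F)[n:1][n:2]1`. The step drawn here, read from left to right, is a ring closure of an alpha-diazoimine to a 1,2,3-triazole. The reactant `C/[N:9]=[CH:7]/[C:5](F)=[N+:1]=[N-:2]` is an open chain in which N9 is doubly bonded to C7, C5 to N1 and N1 to N2. N1 carries a formal positive charge and N2 a formal negative charge. The product `C[n:9]1[cH:7][c:5](F)[n:1][n:2]1` is a five-membered ring of three nitrogen atoms and two carbon atoms, with no formal charges. No bond of the reactant is gone on the product side. The new bond N9-N2 joins the imine nitrogen to the end of the diazo group and closes the ring. By reaction energy is meant the difference between the reactant and the product, each at its lowest located minimum; the energies are electronic, in the gas phase; both levels are run on one set of geometries, from B3LYP-D3(BJ)/def2-SVP. This step's reaction energy is -32.1 kcal/mol at B3LYP-D3(BJ)/def2-SVP and -37.1 kcal/mol at ωB97M-V/def2-TZVP; that is a shift of -5.0 kcal/mol. For this class (92 counted steps), the same change of level shifts the reaction energy by -4.5 kcal/mol in the median, by -5.7 kcal/mol to -3.9 kcal/mol in eight of ten; among those counted, this step lies inside that span. With a further step of this class in hand, the reaction energy at ωB97M-V/def2-TZVP is estimated as the one at B3LYP-D3(BJ)/def2-SVP less 4.5 kcal/mol; 1.2 kcal/mol is the margin (how far that span reaches from its median); the margin is on the shift between the two levels alone, not on how accurate either level is. On this step: -32.1 kcal/mol less 4.5 kcal/mol gives -36.6 kcal/mol; the calculation at ωB97M-V/def2-TZVP has -37.1 kcal/mol; the difference, 0.5 kcal/mol, is inside the margin.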